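`C1CCC([C:3]([CH2:4][O:2][CH:6]=[CH2:1])=[CH2:7])C1`

The bond to be made is C1-C7, and the bond to be broken is O2-C4. Both sites lie in one molecule, `C=COCC(=C)C1CCCC1`, and its labelled form `C1CCC([C:3]([CH2:4][O:2][CH:6]=[CH2:1])=[CH2:7])C1` shows how they are connected. C1 is the terminal methylene carbon of a vinyl group whose other carbon, C6, bears the ether oxygen O2. The other neighbour of O2 is the methylene carbon C4, and C4 is joined to C3, a carbon that carries the terminal methylene carbon C7 through a double bond. The third substituent on C3 is a cyclopentyl ring, attached through one of its ring carbons. Read along the connections, the reacting atoms run C1, C6, O2, C4, C3, C7, and the two ends of that chain are the atoms that become bonded. C1, C6, C4 and C7 carry hydrogens alone, and the cyclopentyl group is the one substituent on the reacting atoms. It stands on C3, the central carbon of the unit C4, C3, C7.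

In the same step, C6-O2 rises to a double bond, C4-C3 rises to a double bond, C1-C6 drops to a single bond and C3-C7 drops to a single bond. The product is `C=C(CCC=O)C1CCCC1`, labelled `C1CCC([C:3](=[CH2:4])[CH2:7][CH2:1][CH:6]=[O:2])C1`, an aldehyde that also holds a carbon-carbon double bond. O2 is now the carbonyl oxygen on C6, which keeps one hydrogen and is the aldehyde carbon. C1 and C7 are neighbouring methylene groups in the chain that links C6 to C3. C3 still bears the cyclopentyl ring, and the terminal methylene group on its double bond is now C4, where in the reactant it was C7. The cyclopentyl ring passes through the reaction unchanged, and the ether linkage is gone.

As drawn, this reaction is a Claisen-type [3,3]-sigmatropic rearrangement of an allyl vinyl or allyl aryl ether, sulfide or amine; a card of that class is counted over 54 such reactions that we have computed ourselves, each with a path that joins its two ends; all of them are computed here along the path that passes through a boat-shaped saddle point, and start from a 5-substituted allyl vinyl ether. At ωB97M-V/def2-TZVP//B3LYP-D3(BJ)/def2-SVP in the gas phase, all energies are electronic; a barrier counts from the minimum at the reactant end of the path. Eight of ten barriers of the card lie between 33.5 kcal/mol and 37.6 kcal/mol; the median is 35.9 kcal/mol. As an estimate for a member left out, the median of the others has a mean absolute error of 1.3 kcal/mol; for 83% of the members it lies within two kcal/mol. Left out in its turn, this reaction is given 35.8 kcal/mol. The barrier from the calculation itself is 37.6 kcal/mol. Among the card's barriers this one lies at the upper edge of the span that holds eight of ten. At 1.8 kcal/mol too low, the estimate's miss is about as large as the card's mean error of 1.3 kcal/mol. At the saddle point, for C1-C7 eight of ten of the card's reactions have 2.31 Å to 2.43 Å, the card estimates 2.38 Å, and the calculation gives 2.42 Å; for O2-C4 eight of ten of the card's reactions have 1.87 Å to 1.97 Å, the card estimates 1.94 Å, and the calculation gives 2.00 Å. By how far its bonds have changed, this is a central transition state.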